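What sits at the atoms that react in `C[C:9]1=[CH:2][CH2:3][S:10](=O)(=O)[CH2:6][CH:4]=[C:5]1C>>C/[C:9]([CH:2]=[CH2:3])=[C:5](\C)[CH:4]=[CH2:6].O=[S:10]=O`? The molecule on the left is a seven-membered ring of one sulfur and six carbons. Sulfur S10 carries two doubly bonded oxygens and stands between two methylene carbons, C3 and C6. The other neighbour of C3 is C2, the other neighbour of C6 is C4, and C2 and C4 each bear one hydrogen. Next along the ring lie C9 and C5, which are bonded to each other, and each of them carries a methyl group.

The step drawn here, read from left to right, is a cheletropic loss of sulfur dioxide from a 2,7-dihydrothiepine 1,1-dioxide to a hexa-1,3,5-triene whose middle double bond is cis along the chain.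

In the triene that forms, the chain runs cis through the middle double bond, so the two other groups on that bond, one of them a methyl group, stand cis to each other; whether the bond is labelled E or Z depends only on the priority ranks of its groups.

What stands on the right? There are two separate molecules. One is the open triene, whose six chain carbons run C3, C2, C9, C5, C4, C6, with a methylene end at C3 and another at C6. The other is sulfur dioxide, built on S10.

Which bonds are gone, and which are new? C3-S10 breaks, and C6-S10 breaks. C2-C9 drops to a single bond, and C5-C4 drops to a single bond. C3-C2 rises to a double bond, C9-C5 rises to a double bond, and C4-C6 rises to a double bond.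

The geometries come from B3LYP-D3(BJ)/def2-SVP and stay the same at both levels; electronic energies in the gas phase are used throughout; each reaction energy is taken between the separate, relaxed molecules of the two sides.

At B3LYP-D3(BJ)/def2-SVP this step's reaction energy is 16.4 kcal/mol; at ωB97M-V/def2-TZVP it is 25.1 kcal/mol: the reaction energy shifts by +8.7 kcal/mol.

Over 137 counted steps of this class, the same change of level shifts the reaction energy by +7.2 kcal/mol in the median, by +5.3 kcal/mol to +8.6 kcal/mol in eight of ten; this step, one of those counted, lies over that span.

As to a further step of the class, the reaction energy at ωB97M-V/def2-TZVP is estimated as the one at B3LYP-D3(BJ)/def2-SVP plus 7.2 kcal/mol, allowing 1.9 kcal/mol, that span's farthest reach from its median; the margin is on the shift between the two levels alone, not on how accurate either level is.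

Worked on this step, 16.4 kcal/mol plus 7.2 kcal/mol makes 23.6 kcal/mol; the calculation at ωB97M-V/def2-TZVP has 25.1 kcal/mol; 1.5 kcal/mol apart, inside the margin; since the margin is the span's longer side, a step beyond the end nearer the median can still lie inside it.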